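The phenyl member: `C[C:9](c1ccccc1)=[N+:6]=[N-:8].N#C[C:2]#[CH:4]>>C[C@@:9]1(c2ccccc2)[N:6]=[N:8][C:2](C#N)=[CH:4]1`. The cyano member: `C[C:9](C#N)=[N+:6]=[N-:8].N#C[C:2]#[CH:4]>>C[C@@:9]1(C#N)[N:6]=[N:8][C:2](C#N)=[CH:4]1`. The two reactions shown share their class: either one, taken from left to right as drawn, is a 1,3-dipolar cycloaddition of a diazo compound to an alkyne.

The alkyne partner is the same in both reactions: `N#C[C:2]#[CH:4]`, in which a triple bond joins C4 and C2, C2 carries a cyano group and C4 carries a hydrogen. Beside it, the left-hand side holds `C[C:9](c1ccccc1)=[N+:6]=[N-:8]` in the phenyl member and `C[C:9](C#N)=[N+:6]=[N-:8]` in the cyano member. In each of these diazo compounds, a methyl group stands on C9, C9 is double-bonded to N6, and N6 is double-bonded to N8, with a positive formal charge on N6 and a negative one on N8. The right-hand side is one molecule, `C[C@@:9]1(c2ccccc2)[N:6]=[N:8][C:2](C#N)=[CH:4]1` in the phenyl member and `C[C@@:9]1(C#N)[N:6]=[N:8][C:2](C#N)=[CH:4]1` in the cyano member, with a ring of five atoms: C9, N6, N8, C2 and C4. Two bonds form, C9-C4 and N8-C2. No bond breaks as drawn. C9-N6 drops to a single bond, C4-C2 is a double bond on the right-hand side, and the formal charges are gone. The one group that is changed is the substituent on C9: a phenyl group in the phenyl member, a cyano group in the cyano member. On both sides of each reaction it sits directly on C9, an atom whose bonds change. The right-hand side of the cyano member therefore carries two cyano groups, on C9 and on C2, with C4 between them in the ring.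

Reactants and products keep the structures optimised at B3LYP-D3(BJ)/def2-SVP, at whichever level their energy is computed; for both members the reaction energy is taken between the separate, relaxed molecules of the two sides, right-hand side less left-hand side; which member has the lower, that is the more negative, reaction energy is said only for differences above 1.0 kcal/mol; what is compared throughout is the electronic reaction energy in the gas phase. Taken at M06-2X/def2-TZVP, the reaction energy is -47.2 kcal/mol in the phenyl member's case and -44.2 kcal/mol in the cyano member's; the difference comes to 3.0 kcal/mol, and the lower value belongs to the phenyl member. At ωB97M-V/def2-TZVP the reaction energy of the phenyl member is -53.6 kcal/mol and that of the cyano member -49.9 kcal/mol: a difference of 3.7 kcal/mol, and the phenyl member lies lower. The cyano member's reaction energy less the phenyl member's equals the energy of an exchange on paper, in which the cyano member's reaction runs forwards and the phenyl member's backwards. Putting ωB97M-V/def2-TZVP in place of M06-2X/def2-TZVP shifts the phenyl member's reaction energy by -6.4 kcal/mol and the cyano member's by -5.7 kcal/mol; the difference between the two changes by 0.7 kcal/mol, from +3.0 kcal/mol to +3.7 kcal/mol. For 329 pairs from 315 reactions of the class, the median sizes are 5.1 kcal/mol for the shift of a reaction energy and 0.4 kcal/mol for the change of a difference; in eight pairs out of ten the change stays at 0.7 kcal/mol or less; a lower member can be named at M06-2X/def2-TZVP in 261 pairs: at ωB97M-V/def2-TZVP the same member is lower in 254, the other in none, and the call is too close in 7; that count includes this pair. For a pair of the class that was not counted, no correction is applied: the difference at M06-2X/def2-TZVP is taken over at ωB97M-V/def2-TZVP, and eight times out of ten that misses by 0.7 kcal/mol or less; the lower member stays the lower in 254 of 261 pairs that can be ranked; one reaction energy alone shifts by 5.1 kcal/mol in the median, at least double the 0.4 kcal/mol of a difference; the 0.7 kcal/mol reflects how the differences scatter, not how accurate either level is. The rule, applied to this pair, misses by 0.7 kcal/mol, within the 0.7 kcal/mol allowed; the phenyl member stays the lower member, at M06-2X/def2-TZVP and at ωB97M-V/def2-TZVP.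

How often such an estimate holds was counted on some computed cases of the class; for further cases it may hold less often.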